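Here is `CC(C)=[N+:8]([O-:3])[C@@H:4](C)O>>CC(C)=[N:8][O:3][CH:4](C)O`: what has to happen at the labelled atoms, how high is the barrier in two kinds of calculation, and what allowance does a next step of this kind need?

Let us take the bonds in turn: C4-O3 has to be made and C4-N8 has to be broken. A carbon-oxygen bond forms and a carbon-nitrogen bond breaks: this pattern the step shares with the other members of its class, steps that start from one molecule, all from a public data set, all recomputed alike. For the class it counts which bonds change and which of them share an atom, nothing else in the molecule; no member has more than 10 non-hydrogen atoms.

Now the molecule itself. The reactant is a nitrone, neutral overall, drawn with a formal plus charge on N8 and a formal minus charge on O3. N8 has three neighbours: the carbon that bears two methyl groups, joined to it by a double bond, then O3 and C4, each joined to it by a single bond. C4 is drawn as a stereocentre, and besides N8 it carries a hydrogen, a methyl group and a hydroxyl group. O3 has N8 as its sole neighbour. N8 and O3 are bonded to each other, so C4 with its three substituents passes between two adjacent atoms, from N8 to O3. What is new in the product is the link through O3: N8 now carries its double bond and O3, O3 carries N8 and C4, neither has a formal charge, and C4 is drawn with no stereo mark.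

The geometries come from B3LYP-D3(BJ)/def2-SVP; the barriers, electronic energies in the gas phase, count from the minimum at the reactant end of the path. This step's barrier is 55.7 kcal/mol at B3LYP-D3(BJ)/def2-SVP and 55.6 kcal/mol at ωB97M-V/def2-TZVP: it moves by -0.1 kcal/mol. Eight of ten of the 145 steps of its class computed alike show a move between -2.4 kcal/mol and +2.8 kcal/mol, with a median of +0.6 kcal/mol: this step lies inside that span. Here the allowance outweighs the class's median move, +0.6 kcal/mol; take the barrier at B3LYP-D3(BJ)/def2-SVP of a next step computed alike and add the median of its class; the barrier at ωB97M-V/def2-TZVP should lie within 3.0 kcal/mol of that: eight of ten or more of the counted steps lay inside. For this step the sum of 55.7 kcal/mol and the median is 56.3 kcal/mol; the barrier at ωB97M-V/def2-TZVP is 55.6 kcal/mol, 0.7 kcal/mol away, within the allowance; without the median the distance is 0.1 kcal/mol; here the barrier at B3LYP-D3(BJ)/def2-SVP taken as it is lies nearer than the sum. This step is itself among the 145 steps counted.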